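`O[CH:3]=[O:4].N/[CH:1]=[CH:9]\N`

Two bonds have to be made: C1-C3 forms between one alkene carbon of `N/[CH:1]=[CH:9]\N` and the carbonyl carbon of `O[CH:3]=[O:4]`, and C9-O4 forms between the second alkene carbon and the carbonyl oxygen. In the same step C9-C1 drops to a single bond and C3-O4 drops to a single bond. The drawn product `N[C@H:1]1[C@@H:3](O)[O:4][C@H:9]1N` is a ring of three carbons and one oxygen; C1 and C9 each carry an amino group and C3 carries the hydroxyl group. At the saddle point the reacting atoms C1, C3, O4 and C9 form a ring of four atoms.

The saddle point and the minima on both sides were optimised at B3LYP-D3(BJ)/def2-SVP in the gas phase; every further level is a single point on those geometries. An energy needs its convention, which is this: barriers are counted from the separated molecules; unless something else is named they are given in electronic energy, in the gas phase, at B3LYP-D3(BJ)/def2-SVP.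

How much does the barrier of this step move when the level changes? What is the share of the dispersion term? In which direction does each change of level go?

The dispersion term comes ahead of the other levels: at B3LYP-D3(BJ)/def2-SVP, in electronic energy, the D3(BJ) dispersion term lowers the barrier, counted from the separated molecules, by 4.7 kcal/mol. Next comes the level that bears another name and another basis set, where the calculation finds that in electronic energy in the gas phase, the change from B3LYP-D3(BJ)/def2-SVP to M06-2X/def2-TZVP//B3LYP-D3(BJ)/def2-SVP raises the barrier, counted from the separated molecules, by 2.6 kcal/mol. For the remaining level, in electronic energy in the gas phase, the change from B3LYP-D3(BJ)/def2-SVP to ωB97M-V/def2-TZVP//B3LYP-D3(BJ)/def2-SVP raises the barrier, counted from the separated molecules, by 1.1 kcal/mol.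

How high, then, is the barrier at each of these levels? The starting value is a 30.2 kcal/mol barrier in electronic energy above the separated molecules at B3LYP-D3(BJ)/def2-SVP in the gas phase. With the dispersion term left out, the same geometries give a 34.9 kcal/mol barrier in electronic energy above the separated molecules at B3LYP/def2-SVP//B3LYP-D3(BJ)/def2-SVP in the gas phase. The second single point yields a 32.8 kcal/mol barrier in electronic energy above the separated molecules at M06-2X/def2-TZVP//B3LYP-D3(BJ)/def2-SVP in the gas phase. The series closes with a 31.3 kcal/mol barrier in electronic energy above the separated molecules at ωB97M-V/def2-TZVP//B3LYP-D3(BJ)/def2-SVP in the gas phase.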